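You start with the groups on and next to the reacting atoms in the drawing: `C/[N:7]=[N+:3](\C)[N-:9]C1CC1.C1C[CH:4]=[CH:6]O1>>C[N:7]1[N:3](C)[N:9](C2CC2)[C@@H:4]2CCO[C@H:6]12`. As drawn, from left to right, this step is a 1,3-dipolar cycloaddition of an azimine to an alkene. What does the azimine carry? It is an open chain of three nitrogens. N7 bears a methyl group and is drawn double-bonded to N3. N3, the middle atom, bears a second methyl group and the formal positive charge. N9 bears a cyclopropyl group and the formal negative charge. And the alkene? It is a five-membered ring with one oxygen, and its double bond joins C4 and C6. C6 is bonded to the ring oxygen, and C4 to a ring methylene group. Which bonds change? Two bonds form, N7-C6 and N9-C4, and they close a five-membered ring of N7, N3, N9, C4 and C6 that shares C4 and C6 with the oxygen ring. C6-C4 drops to a single bond, and N7-N3 drops to a single bond. What do you see at the new ring in the product? The formal charges on N3 and N9 are gone, and C4 and C6 are stereocentres. One level serves throughout, B3LYP-D3(BJ)/def2-SVP, and the energies are electronic; the structures are the gas-phase ones throughout, and a solvent model is laid on them in single-point calculations; a barrier is counted from the separated molecules. For this step the calculation gives a barrier of 12.6 kcal/mol in the gas phase and of 14.6 kcal/mol in a conductor-like polarizable continuum model of toluene; that makes a shift of +2.0 kcal/mol. Among the steps counted for the class, 205 in all, eight of ten shifts lie from +1.0 kcal/mol to +3.5 kcal/mol, around a median of +2.3 kcal/mol; this step belongs to those counted and lies within that span. Turning to a further step of this class, add 2.3 kcal/mol to its barrier in the gas phase to estimate the one in the conductor-like model of toluene, plus or minus 1.3 kcal/mol (so far does the span reach from its median); no error of a continuum model is in that margin, only the spread of the shift; more than half of the median shift is margin here (1.3 kcal/mol of 2.3 kcal/mol): the direction carries to a further step, the size much less so. On the present step 12.6 kcal/mol plus 2.3 kcal/mol comes out at 14.9 kcal/mol; the calculation in the conductor-like model of toluene gives 14.6 kcal/mol; the two lie 0.3 kcal/mol apart, inside the margin; had nothing been added, 2.0 kcal/mol would lie between the two.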